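Take the bonds in this reaction, `O=[N+]([O-])c1cccc([C:9]2=[CH:6][C@H:1]3O[C@@H:5]2[CH:7]=[CH:2]3)c1>>O=[N+]([O-])c1cccc([C:9]#[CH:6])c1.o1[cH:1][cH:2][cH:7][cH:5]1`: C1-C6 and C5-C9 have to break, and no bond forms between atoms that were apart. What do you see around them? C9 carries the nitrophenyl group, and C1 and C5 are the two carbons joined through the bridging oxygen. Count the ring that opens: C1, C2, C7, C5, C9 and C6 make six atoms. Now read the two sides against each other. C9-C6 rises to a triple bond. In the five-membered ring that holds the oxygen, C1-C2 and C7-C5 each rise to a double bond, while C2-C7 drops to a single bond.

As drawn, from left to right, this step is a retro-Diels-Alder loss of an alkyne from a 7-oxanorbornadiene to a furan.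

Where do the structures for the energies come from? The saddle point and the minima on both sides were optimised at B3LYP-D3(BJ)/def2-SVP, and the other two levels you meet today are single points on those geometries. So ask two things. How high is the barrier at each level? And what reaction energy does each level give?

Barriers are counted from the reactant at its lowest located minimum; unless something else is named they are given in electronic energy, in the gas phase, at B3LYP-D3(BJ)/def2-SVP. Begin with the level of the geometries. The calculation gives a barrier of 34.9 kcal/mol in electronic energy above the reactant at its lowest located minimum at B3LYP-D3(BJ)/def2-SVP in the gas phase. For the whole step you have a 13.2 kcal/mol reaction energy in electronic energy between the separate, relaxed molecules of the two sides at B3LYP-D3(BJ)/def2-SVP in the gas phase.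

Now turn to M06-2X/6-31G(d). What does the saddle point cost here? The calculation arrives at a barrier of 39.8 kcal/mol in electronic energy above the reactant at its lowest located minimum at M06-2X/6-31G(d)//B3LYP-D3(BJ)/def2-SVP in the gas phase. And the step as a whole? It comes with a 16.1 kcal/mol reaction energy in electronic energy between the separate, relaxed molecules of the two sides at M06-2X/6-31G(d)//B3LYP-D3(BJ)/def2-SVP in the gas phase. How large is the shift? Going from B3LYP-D3(BJ)/def2-SVP to M06-2X/6-31G(d)//B3LYP-D3(BJ)/def2-SVP, in electronic energy in the gas phase, raises the barrier, counted from the reactant at its lowest located minimum, by 4.9 kcal/mol.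

The third level is PBE0-D3(BJ)/def2-SVP. Here the computed saddle point stands at a barrier of 40.2 kcal/mol in electronic energy above the reactant at its lowest located minimum at PBE0-D3(BJ)/def2-SVP//B3LYP-D3(BJ)/def2-SVP in the gas phase. The two sides of the step are separated by a 22.1 kcal/mol reaction energy in electronic energy between the separate, relaxed molecules of the two sides at PBE0-D3(BJ)/def2-SVP//B3LYP-D3(BJ)/def2-SVP in the gas phase. And the shift this time? Going from B3LYP-D3(BJ)/def2-SVP to PBE0-D3(BJ)/def2-SVP//B3LYP-D3(BJ)/def2-SVP, in electronic energy in the gas phase, raises the barrier, counted from the reactant at its lowest located minimum, by 5.3 kcal/mol.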